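`COC(=O)C[N:2]=[N+:6]=[N-:8].CO[C:7](C)=[CH2:3]>>COC(=O)C[N:2]1[N:6]=[N:8][CH2:3][C@@:7]1(C)OC`

`COC(=O)C[N:2]=[N+:6]=[N-:8].C[C:7](CO)=[CH2:3]>>COC(=O)C[N:2]1[N:6]=[N:8][CH2:3][C@:7]1(C)CO`

The two reactions drawn here belong to one class: read from left to right, each is a 1,3-dipolar cycloaddition of an azide to an alkene.

Both the methoxy member and the hydroxymethyl member use one azide, methyl azidoacetate: the methylene carbon next to its ester group is bonded to N2, a terminal atom of the chain N2, N6, N8. As drawn, N6 carries the positive formal charge and N8 the negative one. The partner in each member is an alkene with the double bond C7-C3, in which C3 is a terminal methylene end and C7 bears a methyl group and one other group. In both reactions two bonds form: N2-C7 and N8-C3. No bond is drawn as breaking outright; C7-C3 drops to a single bond, and N2-N6 drops to a single bond. The one group that is changed sits on C7, an atom that gains a bond. In the methoxy member an oxygen is bonded directly to C7 and capped by a methyl group; in the hydroxymethyl member a methylene carbon is bonded to C7 and carries a hydroxyl group. Each product is a triazoline, a five-membered ring of N2, N6, N8, C3 and C7 with a double bond between N6 and N8. In it, C7 is a stereocentre bearing N2, C3, the methyl group and the varied group.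

A gap is called only where it is larger than 1.0 kcal/mol; both media use one set of geometries, optimised in the gas phase; a barrier means, for both members, the height above the separated molecules; the numbers compared are electronic energies at B3LYP-D3(BJ)/def2-SVP.

The methoxy member comes to a barrier of 11.9 kcal/mol in the gas phase, the hydroxymethyl member to one of 6.5 kcal/mol; the hydroxymethyl member's is the lower by 5.4 kcal/mol.

For the methoxy member the barrier in a conductor-like polarizable continuum model of toluene is 12.9 kcal/mol, for the hydroxymethyl member it is 7.9 kcal/mol; the hydroxymethyl member's is the lower by 5.0 kcal/mol.

The barriers move by +1.0 kcal/mol for the methoxy member and by +1.4 kcal/mol for the hydroxymethyl member between the gas phase and the conductor-like model of toluene; taken as the hydroxymethyl member's barrier less the methoxy member's, the gap is -5.4 kcal/mol in the gas phase and -5.0 kcal/mol in the conductor-like model of toluene, a move of 0.4 kcal/mol.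

For the 648 pairs counted in this class, which 640 reactions make up, a gap moves by 0.3 kcal/mol in the median where a barrier moves by 0.8 kcal/mol (sizes alone), and by 0.6 kcal/mol or less in eight pairs of ten; where the gap is called in the gas phase, in 382 pairs, the order holds in the conductor-like model of toluene in 350, turns in none and is too close to call in 32; the count takes in this pair too.

If a further pair of this class is in question, what the gap is in the gas phase serves as the estimate in the conductor-like model of toluene, and eight of ten stay within 0.6 kcal/mol of that; the barriers themselves move at least twice as far: 0.8 kcal/mol in the median against 0.3 kcal/mol; these numbers are on the change of medium alone, not on how true the continuum model is.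

This pair's own move of the gap, 0.4 kcal/mol, lies within the 0.6 kcal/mol that covers eight cases of ten; the hydroxymethyl member has the lower barrier in the gas phase and in the conductor-like model of toluene alike: the order holds.

How often such an estimate holds was counted on some computed cases of the class; for further cases it may hold less often.

With the geometries unchanged, a better level, ωB97M-V/def2-TZVP, gives gas-phase barriers of 19.4 kcal/mol for the methoxy member and 15.0 kcal/mol for the hydroxymethyl member.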